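A: Read `C[CH:1](O)/[CH:5]=[CH:3]\N` as drawn. C1 bears a methyl group, a hydroxyl group and H1, and it is bonded to C5. C5 is double-bonded to C3, and C3 bears the amino group.
B: And the product `C[C:1]1(O)[CH:3](N)[CH2:5]1`?
A: A three-membered ring of C1, C3 and C5. C1-C3 forms, C1-H1 breaks and C5-H1 forms. C5-C3 drops to a single bond.
B: So H1 goes from C1 to the neighbouring carbon, and C1 bonds to the carbon that bears the amino group. Which atoms make up the reacting ring?
A: At the transition state the reacting atoms C1, H1, C5 and C3 form a ring of four atoms.
B: Then my questions are these. How long are the three forming and breaking bonds at the saddle point, and how far has the ring closure come beside the hydrogen shift?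
The saddle point and the energies are the RGD1 data set's: electronic energies at B3LYP-D3/TZVP in the gas phase, each side as the set optimised it. The set assigned the saddle point to this reaction with a trained classifier and reports no path followed from it at a DFT level. Bond orders (Wiberg, IAO basis) and IAO charges are ours, at B3LYP-D3(BJ)/def2-SVP on the set's geometries.
A: The optimised saddle point has C5-H1 at 1.64 Å and C1-C3 at 1.59 Å and C1-H1 at 1.15 Å at the transition state.
B: What do the bond orders say about the ring closure?
A: On that pair, C1-C3 is further along than C5-H1 at the transition state, because the bond order of C1-C3 at the transition state, 0.83, is larger than that of C5-H1, 0.19.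
B: In shares of each bond's change?
A: Here C1-C3 stands at 90% of its change in bond order at the transition state, while C1-H1 stands at 23% of its change in bond order.
B: And the third bond?
A: For the new bond to hydrogen, C5-H1 stands at 20% of its change in bond order.
B: What of the former double bond?
A: The calculation finds a C5-C3 bond order of 1.11.
B: Where does that place the saddle point between the two sides?
A: By the mean, on average the three forming and breaking bonds stand at 44% of their change in bond order, and this is a central transition state.
B: How high is the climb?
A: The computed result is a barrier above the reactant that comes to 85.5 kcal/mol.
B: How do the two sides compare?
A: The step comes with a 15.6 kcal/mol reaction energy.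
B: And the way back?
A: That leaves a 69.9 kcal/mol reverse barrier above the product.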